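`CCC(=O)[C@H:6]1[CH2:7][C:4](C(F)(F)F)=[N:1]1`

The two structures differ in one group. C6 carries a propanoyl group in `CCC(=O)[C@H:6]1[CH2:7][C:4](C(F)(F)F)=[N:1]1` and an isopropyl group in `CC(C)[C@H:6]1[CH2:7][C:4](C(F)(F)F)=[N:1]1`. Both molecules share a four-membered ring with a trifluoromethyl group on it, and nothing else in them differs. What happens to that ring is drawn for the propanoyl member as `CCC(=O)[C@H:6]1[CH2:7][C:4](C(F)(F)F)=[N:1]1>>CCC(=O)/[CH:6]=[N:1]/[C:4](C(F)(F)F)=[CH2:7]` and for the isopropyl member as `CC(C)[C@H:6]1[CH2:7][C:4](C(F)(F)F)=[N:1]1>>CC(C)/[CH:6]=[N:1]/[C:4](C(F)(F)F)=[CH2:7]`. C7-C6 breaks and the ring opens. N1-C6 rises to a double bond, C7-C4 rises to a double bond, and C4-N1 drops to a single bond. The varied group stands directly on a reacting atom: C6 loses its bond to C7 and takes on a double bond to N1.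

A careful reader wants three things settled, and the drawing settles none of them. How high is the barrier in each member, and does the change of group move it at all? What does each transition state look like around C6? Where does each step end?

Energies need a common footing: what follows is electronic energy at ωB97M-V/def2-TZVP on geometries from B3LYP-D3(BJ)/def2-SVP in the gas phase, with each barrier counted from the reactant at its lowest located minimum, wherever nothing else is named. On the barrier, from the propanoyl member to the isopropyl member the barrier in electronic energy above the reactant at its lowest located minimum at ωB97M-V/def2-TZVP//B3LYP-D3(BJ)/def2-SVP in the gas phase goes down by 1.1 kcal/mol, from 35.5 kcal/mol to 34.4 kcal/mol.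

A barrier gives one figure for each member, and the structures still have to be looked at. The bond to examine is C7-C6, the one that breaks at the carbon with the varied group. The bond orders are of Wiberg's kind, in the IAO basis, at B3LYP-D3(BJ)/def2-SVP. How long is C7-C6 at each saddle point, and how far has its bond order moved? In the calculation, the two members are about the same in the C7-C6 distance and the share of its change in bond order that C7-C6 has made, all at the transition state. And where do the saddle points stand along the path? Here the transition state is central in both members.

That leaves the end of the step. Each ring has opened to an open-chain product, `C=C(/N=C/C(=O)CC)C(F)(F)F` for the propanoyl member and `C=C(/N=C/C(C)C)C(F)(F)F` for the isopropyl member. How do these two stand against their reactants? The reaction energy in electronic energy between the reactant and the product, each at its lowest located minimum at ωB97M-V/def2-TZVP//B3LYP-D3(BJ)/def2-SVP in the gas phase for the isopropyl member, -5.2 kcal/mol, is lower than that for the propanoyl member, -4.0 kcal/mol.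

One check is left, on how far the barrier figures hang on the method. Beside the pair already given, the barrier in electronic energy above the reactant at its lowest located minimum at B3LYP-D3(BJ)/def2-SVP in the gas phase for the propanoyl member, 31.7 kcal/mol, and that for the isopropyl member, 31.5 kcal/mol, are about the same.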